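Bonds to make and break, read off `N#C[C:9]1(C#N)[CH2:2][N:4]1c1ccc(-c2ccc(Cl)cc2)cc1>>N#C[C-:9](C#N)[N+:4](c1ccc(-c2ccc(Cl)cc2)cc1)=[CH2:2]`: C9-C2 breaks, N4-C2 rises to a double bond, and no pair of atoms gets newly joined.

The reactant is an aziridine, a three-membered ring of one nitrogen and two carbons. Going round it: C9 carries two cyano groups and no hydrogen, C2 is a methylene carbon with two hydrogens, and N4 carries the aryl group. That aryl group is two phenyl rings joined end to end, with a chlorine on the outer ring, para to the link. Nothing in the drawn reactant has a formal charge.

The product is open. Its backbone is three atoms in a row: the methylene carbon at one end, the nitrogen in the middle, the carbon with the cyano groups at the other end. C2 keeps both hydrogens, C9 keeps both cyano groups, and the aryl group stays on N4. C9 now has three bonds and a lone pair, which gives it a formal minus. N4 has gone from three bonds and a lone pair to four bonds and no lone pair, which gives it a formal plus. The two charges sit on neighbouring atoms, so the product is neutral overall, and the carbon-nitrogen-carbon unit is an azomethine ylide.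

Electron count as drawn: the pair of C9-C2 ends up as the lone pair on C9, and the lone pair of N4 becomes the second bond of N4-C2. Those two shifts are the whole change; the phenyl rings, the chlorine and the cyano groups are drawn identically on both sides.

How high is the saddle point between the closed ring and the open chain?

Each number in a solvent rests on single points at the gas-phase geometries, in electronic energy at B3LYP-D3(BJ)/def2-SVP, and is set against the gas phase; the barrier is counted from the minimum at the reactant end of the path; up to 0.5 kcal/mol counts as about the same.

The calculation finds a barrier of 24.2 kcal/mol in the gas phase.

The conductor-like model lowers the barrier by 1.9 kcal/mol in acetonitrile and lowers it by 0.9 kcal/mol in toluene.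

SMD lowers the barrier by 1.8 kcal/mol in acetonitrile and lowers it by 1.2 kcal/mol in toluene.

For each solvent the two continuum models, the conductor-like one and SMD, give barriers within 0.5 kcal/mol of each other.

By charge is meant the IAO charge.

The labelled atoms are C9, the carbon with the two cyano groups, C2, the methylene carbon, and N4, the nitrogen with the aryl group; C9-C2 breaks and N4-C2 rises to a double bond.

Signs aside, the labelled atoms bear 0.15 e less charge at the transition state than at the reactant end of the path.

In every 100 steps computed alike whose labelled atoms bear over 0.10 e less charge, signs aside, at the transition state, acetonitrile in the conductor-like model lowers the barrier in 30, raises it in 35 and leaves it about the same in 35: this step belongs to the 30 with the lower barrier; in SMD acetonitrile lowers this step's barrier. This step's gas-phase barrier is better taken from ωB97M-V/def2-TZVP, which on the same geometries gives 32.3 kcal/mol.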